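How close can a forecast made from the structures alone come to the calculated barrier and bond lengths of this step?

Let us begin with what the forecaster could see, and what not. It had the structures, the bonds that change and the question asked, and it saw no number of the calculation. This is the reaction it looked at: `c1(C2CCCC2)n[n:2]c2c(n1)cncc2.Fc1ccc(cc1)[CH2:7][Br:9]>>n1c(nc2cnccc2[n+:2]1[CH2:7]c1ccc(F)cc1)C1CCCC1.[Br-:9]`. As drawn, the step is an SN2 attack on an alkyl halide by a pyridine-type nitrogen. N2 is a ring nitrogen of the substrate, and C7 is the methylene carbon of the fluorobenzyl bromide, bonded to Br9. Two bonds change: N2-C7 forms and C7-Br9 breaks. In the product N2 bears a formal positive charge and Br9 stands alone as bromide.

Now follow the forecaster's reasoning. The forecaster pictured the lone pair of N2 attacking C7 opposite the departing bromide. It reasoned that turning two neutral molecules into a cation and an anion would be costly. It judged N2 a poor nucleophile because the other ring nitrogens would pull density from its lone pair. The forecaster thought the benzylic carbon a favourable site and bromide a good leaving group. It reasoned that attraction between the two ring systems would offset part of the cost. The forecaster expected a barrier somewhat above that of a simple pyridine because the ring system would be electron-poor.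

For the geometry, the forecaster argued that the transition state would lie late because the products would be high in energy. It expected C7-Br9 to be strongly stretched. It expected N2-C7 to stay clearly longer than its final length. The forecaster assumed that the benzylic centre would tolerate neither distance being especially short.

Turn now to the calculation. Both geometries and energies were obtained with OrbMol v2, which is a neural network potential. Values are gas-phase electronic energy, counted from the separate molecules, unless said otherwise. For this step the calculation returns a barrier of 27.0 kcal/mol. The blind guess of 20.0 kcal/mol for the barrier lies 7.0 kcal/mol under the calculated value. The path was followed from one initial conformer.

Next come the charges and the bonds. Charges and Wiberg bond orders stem from GFN2-xTB. The substrate has given up charge at the transition state, and the fluorobenzyl bromide has taken up charge at the transition state.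

Take the bond that breaks. The optimised reactant has C7-Br9 of length 1.96 Å at the path's reactant end. The saddle point shows a bond order of 0.20 for C7-Br9 in the transition structure, alongside C7-Br9 at 2.69 Å at the saddle point. The forecast of 2.50 Å for C7-Br9 is 0.19 Å shorter than the calculated value.

Now the bond that forms. The optimised product has N2-C7 at 1.49 Å at the path's product end. The transition state carries a bond order of 0.54 for N2-C7 in the transition structure, together with N2-C7 measuring 1.87 Å in the transition structure. The guess of 2.00 Å for N2-C7 is 0.13 Å longer than the calculated value. The potential aims to copy ωB97M-V/def2-TZVPD.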